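Look at the groups around the reacting atoms in `F[C:5]F.FC(F)(F)[C:6]#[C:2]c1ccc(Br)cc1>>FC(F)(F)[C:6]1=[C:2](c2ccc(Br)cc2)[C:5]1(F)F`: two fluorines sit on C5, a trifluoromethyl group sits on C6, and a benzene ring sits on C2, with a bromine on the ring carbon opposite the point of attachment. As drawn, from left to right, this step is an addition of a singlet carbene to an alkyne (a cyclopropene forms).

The left side has two separate molecules. One is the carbene `F[C:5]F`, whose C5 is bonded to its two fluorines and to nothing else. The other is the alkyne `FC(F)(F)[C:6]#[C:2]c1ccc(Br)cc1`, an open chain with C6 and C2 joined by a triple bond, and with one substituent on each of these two carbons. Those two substituents differ, so the two ends of the triple bond are different carbons.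

The right side has one molecule, the cyclopropene `FC(F)(F)[C:6]1=[C:2](c2ccc(Br)cc2)[C:5]1(F)F`. Besides its benzene ring, it contains a three-membered ring. Two bonds are new on the product side, C5-C6 and C5-C2, and both start from the carbene carbon. C6-C2 appears on both sides, drawn as a triple bond on the left and as a double bond on the right. No bond between the labelled atoms is gone.

In the product, C5 has four neighbours: its two fluorines, C6 and C2. C6 has three: C5, C2 and the carbon of the trifluoromethyl group. C2 also has three: C5, C6 and the benzene ring carbon. The atoms balance, with five fluorines and one bromine on each side.

Only the level of the energy changes: the geometries are those of B3LYP-D3(BJ)/def2-SVP; each reaction energy is taken between the separate, relaxed molecules of the two sides; the comparison is of electronic energies in the gas phase. For this step the calculation gives a reaction energy of -54.7 kcal/mol at B3LYP/def2-SVP and of -58.6 kcal/mol at B3LYP-D3(BJ)/def2-SVP, a shift of -3.9 kcal/mol. For this class (239 counted steps), the median shift is -4.7 kcal/mol, with eight of ten between -7.8 kcal/mol and -3.3 kcal/mol; this step is among those counted and lies inside that span. Given a further step of the class, the class's rule gives its reaction energy at B3LYP-D3(BJ)/def2-SVP as the one at B3LYP/def2-SVP less 4.7 kcal/mol; the margin is 3.1 kcal/mol, that span's farthest reach from its median; what the margin covers is the shift's spread among the counted steps, not the error of either level. Applied to this step, the rule turns -54.7 kcal/mol into -59.4 kcal/mol (less 4.7 kcal/mol), against -58.6 kcal/mol at B3LYP-D3(BJ)/def2-SVP; the difference, 0.8 kcal/mol, is inside the margin. This step's reaction energy is better taken from ωB97M-V/def2-TZVP, which on the same geometries gives -51.9 kcal/mol.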